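`C[C:2](=[CH2:3])/[CH:1]=[CH:6]\[CH:10]=[CH:4]/[CH2:11]C(F)(F)F`

H11-C3 and H11-C11 are the bonds to be made and broken; keep those labels in view as you read the reaction: `C[C:2](=[CH2:3])/[CH:1]=[CH:6]\[CH:10]=[CH:4]/[CH2:11]C(F)(F)F>>C/[C:2]([CH3:3])=[CH:1]/[CH:6]=[CH:10]\[CH:4]=[CH:11]\C(F)(F)F`. The step drawn here, read from left to right, is a [1,7]-sigmatropic hydrogen shift.

What do you have on the left? It is a neutral open chain of seven labelled carbons, running C3, C2, C1, C6, C10, C4, C11. Three double bonds are drawn along it: C2-C3, C1-C6 and C10-C4. The two inner ones, C1-C6 and C10-C4, are both drawn cis.

What sits at the two reacting carbons? C3 is a methylene end, with two hydrogens and its double bond to C2. C11 at the other end is a saturated carbon: it bears H11, a second hydrogen and a trifluoromethyl group. Next to C3, the carbon C2 carries a methyl group, while C1, C6, C10 and C4 bear one hydrogen each.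

How many atoms lie between the two carbons that share H11 in this step? Count along the chain and you find five: C2, C1, C6, C10 and C4.

So what changes? H11-C11 breaks and H11-C3 forms. No carbon-carbon bond forms or breaks, and the chain keeps its sequence of atoms, yet six carbon-carbon bonds change their order. C2-C3 drops to a single bond and C1-C2 rises to a double bond. C6-C1 drops to a single bond and C10-C6 rises to a double bond. C4-C10 drops to a single bond and C11-C4 rises to a double bond.

What is new on the right? C3 is now a methyl group, giving C2 two methyl groups. C11 bears one hydrogen and the trifluoromethyl group. The new double bond C10-C6 is drawn cis, and the new double bond C11-C4 is drawn trans.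

B3LYP-D3(BJ)/def2-SVP for energies, geometries and harmonic frequencies alike, an ideal gas at 298.15 K and 1 atm; in this class one molecule passes through the saddle point, and barriers count from the reactant at its lowest located minimum. A Gibbs free energy of activation adds to the electronic barrier the changes in zero-point energy, thermal enthalpy and, times minus the temperature, entropy. In electronic energy 19.3 kcal/mol, in free energy 17.1 kcal/mol: this reaction's correction comes to -2.2 kcal/mol. 333 reactions of the class are counted: their median correction is -0.6 kcal/mol, and four of five run from -1.4 kcal/mol to 0.0 kcal/mol; here it lies under that range. A margin of 0.8 kcal/mol around the electronic barrier less 0.6 kcal/mol took in at least four in five of these reactions: keep it for a further reaction. Here: 18.7 kcal/mol with the median correction, 17.1 kcal/mol by the calculation: 1.6 kcal/mol apart, outside the margin.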